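`COC[C@@H:7]1[CH:3]=[CH:5][CH2:9][O:1][S@:2]1=O>>COC/[CH:7]=[CH:3]/[CH:5]=[CH2:9].O=[S:2]=[O:1]`

`O=[S@:2]1[O:1][CH2:9][CH:5]=[CH:3][C@@H:7]1c1ccccn1>>O=[S:2]=[O:1].c1ccc(/[CH:7]=[CH:3]/[CH:5]=[CH2:9])nc1`

As drawn, from left to right, either reaction is a retro-hetero-Diels-Alder loss of sulfur dioxide from a sultine to a diene.

The methoxymethyl member and the 2-pyridyl member share one core: a ring of six atoms, running C7, C3, C5, C9, O1, S2 and back to C7. C3 and C5 carry the ring's carbon-carbon double bond, C9 is a methylene, and S2 carries another oxygen outside the ring, joined by a double bond. In both reactions, two bonds break, C7-S2 and C9-O1, and the ring opens into two molecules. No new link between atoms forms; the remaining changes are changes of bond type. C7-C3 rises to a double bond, C5-C9 rises to a double bond, C3-C5 drops to a single bond, and O1-S2 rises to a double bond. The one group that differs stands on C7, a ring atom that loses its bond to S2. In the methoxymethyl member it is a methylene carrying a methoxy group; in the 2-pyridyl member it is a pyridine ring joined through the carbon next to its nitrogen. The products are sulfur dioxide, made of S2, O1 and the outer oxygen, and an open-chain diene running C7, C3, C5, C9, with the varied group on C7 and C9 as a terminal methylene.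

Every barrier below is an electronic energy in the gas phase; a barrier means, for both members, the height above the reactant at its lowest located minimum; each structure is the one optimised at B3LYP-D3(BJ)/def2-SVP, whatever the level of its energy; which barrier is the lower is said only for gaps over 1.0 kcal/mol. The barriers at B3LYP-D3(BJ)/def2-SVP are 20.7 kcal/mol for the methoxymethyl member and 16.0 kcal/mol for the 2-pyridyl member: the two lie 4.7 kcal/mol apart, and the 2-pyridyl member has the lower barrier. The methoxymethyl member's barrier stands at 15.8 kcal/mol and the 2-pyridyl member's at 12.9 kcal/mol at B3LYP-D3(BJ)/def2-TZVP; the 2-pyridyl member's is the lower by 2.9 kcal/mol. Going from B3LYP-D3(BJ)/def2-SVP to B3LYP-D3(BJ)/def2-TZVP, the barrier of the methoxymethyl member moves by -4.9 kcal/mol, that of the 2-pyridyl member by -3.1 kcal/mol: the gap (the 2-pyridyl member's barrier less the methoxymethyl member's) goes from -4.7 kcal/mol to -2.9 kcal/mol and so moves by 1.8 kcal/mol. For the 240 pairs counted in this class, which 221 reactions make up, a single barrier moves by a median of 4.4 kcal/mol, the gap of a pair by a median of 0.3 kcal/mol, signs left aside; eight of ten gaps keep within 1.0 kcal/mol; of the 117 pairs whose gap is called at B3LYP-D3(BJ)/def2-SVP, the order is kept at B3LYP-D3(BJ)/def2-TZVP by 105, turned round by none and too close to call for 12; the count holds this pair too. If a further pair of this class is in question, carry the gap over from B3LYP-D3(BJ)/def2-SVP to B3LYP-D3(BJ)/def2-TZVP unchanged and allow 1.0 kcal/mol, which covers eight cases of ten; a barrier by itself moves by 4.4 kcal/mol in the median, at least twice as far as a gap (0.3 kcal/mol); these numbers leave aside how near either level comes to the truth. The gap of this pair moves by 1.8 kcal/mol, which lies beyond the 1.0 kcal/mol of eight in ten; the order of the two holds, with the 2-pyridyl member the lower at B3LYP-D3(BJ)/def2-SVP as at B3LYP-D3(BJ)/def2-TZVP.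

How often such an estimate holds was counted on some computed cases of the class; for further cases it may hold less often.

Outside that comparison, on the same geometries, the more reliable ωB97M-V/def2-TZVP gives barriers of 25.9 kcal/mol for the methoxymethyl member and 23.8 kcal/mol for the 2-pyridyl member.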